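Question: for the step `CCO[C:4](=[CH2:3])[CH2:5][O:6][C:1]#[N:8]>>CCO[C:4]([CH2:3][N:8]=[C:1]=[O:6])=[CH2:5]`, how high is the barrier, and from where is it counted?

Answer: an ethoxy group sits on C4, the central carbon of the allyl frame. C5 carries O6 of the cyanate group, C1 is bound to O6 and triple-bonded to N8, and C3 is the methylene end of the C3-C4 double bond. In the product `[CH2:5]=[C:4]([CH2:3][N:8]=[C:1]=[O:6])OCC`, the ethoxy group still sits on C4, and N8 is bonded to C3. So N8-C3 forms and O6-C5 breaks, and the reacting atoms form a ring of six atoms at the transition state. As drawn, C5-C4 rises to a double bond, C4-C3 drops to a single bond, C1-O6 rises to a double bond and N8-C1 drops to a double bond. As drawn, from left to right, this step is a [3,3]-sigmatropic rearrangement of an allylic cyanate or thiocyanate to an isocyanate or isothiocyanate.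

The forecaster reasoned that the ethoxy group should help the new bond to C3 and should ease any positive charge on the allyl frame, but this is probably mistaken: a donor on the central carbon makes C3 electron-rich and does little for a positive charge on the end carbons. It reasoned that the lone pair on N8 would be poised to attack and that O6-C5 would be a weak bond to cleave. The forecaster judged that both should keep the barrier down. The forecaster reasoned that the isocyanate should be much more stable than the cyanate. It argued that strong carbon-oxygen and carbon-nitrogen double bonds would replace a carbon-nitrogen triple bond and a weak single bond from oxygen to carbon. It expected the allyl part to change the energy only slightly, since it would be an enol ether on both sides. The forecaster concluded that the step should be clearly downhill.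

What follows is electronic energy at ωB97M-V/def2-TZVP on geometries from B3LYP-D3(BJ)/def2-SVP in the gas phase, with each barrier counted from the reactant at its lowest located minimum, wherever nothing else is named. The calculation arrives at a 24.0 kcal/mol barrier above the reactant at its lowest located minimum, in electronic energy at ωB97M-V/def2-TZVP//B3LYP-D3(BJ)/def2-SVP in the gas phase. The blind forecast of 21.0 kcal/mol for the barrier in electronic energy above the reactant at its lowest located minimum at ωB97M-V/def2-TZVP//B3LYP-D3(BJ)/def2-SVP in the gas phase lies 3.0 kcal/mol under the calculated value.

The reactant at its lowest located minimum is one zero of the count, and the minimum at the reactant end of the path is a starting point of its own. The saddle point also stands at a 23.4 kcal/mol barrier above the minimum at the reactant end of the path, in electronic energy at ωB97M-V/def2-TZVP//B3LYP-D3(BJ)/def2-SVP in the gas phase.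

Next comes the level of theory. Level after level on the same structures (the saddle point and the minima on both sides, from B3LYP-D3(BJ)/def2-SVP), the barrier in electronic energy above the reactant at its lowest located minimum in the gas phase reads 19.2 kcal/mol at B3LYP-D3(BJ)/def2-SVP, 20.1 kcal/mol at B3LYP/6-31G(d), 16.4 kcal/mol at B3LYP-D3(BJ)/def2-TZVP, 26.5 kcal/mol at M06-2X/def2-TZVP and 24.0 kcal/mol at ωB97M-V/def2-TZVP. Set against the geometry's own level, going from B3LYP-D3(BJ)/def2-SVP to B3LYP/6-31G(d)//B3LYP-D3(BJ)/def2-SVP, in electronic energy in the gas phase, moves the barrier, counted from the reactant at its lowest located minimum, by 0.9 kcal/mol: the two values count as about the same. Two other shifts stand beside it: going from B3LYP-D3(BJ)/def2-SVP to B3LYP-D3(BJ)/def2-TZVP//B3LYP-D3(BJ)/def2-SVP, in electronic energy in the gas phase, lowers the barrier, counted from the reactant at its lowest located minimum, by 2.8 kcal/mol, and going from B3LYP-D3(BJ)/def2-SVP to M06-2X/def2-TZVP//B3LYP-D3(BJ)/def2-SVP, in electronic energy in the gas phase, raises the barrier, counted from the reactant at its lowest located minimum, by 7.3 kcal/mol.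

This step ends in a reaction energy that comes to -23.1 kcal/mol between the minima at the two ends of the path, in electronic energy at ωB97M-V/def2-TZVP//B3LYP-D3(BJ)/def2-SVP in the gas phase. The same two minima show a reaction energy that comes to -27.3 kcal/mol between the minima at the two ends of the path, in electronic energy at B3LYP-D3(BJ)/def2-SVP in the gas phase. Beside these stands a reaction energy that comes to -29.1 kcal/mol between the reactant and the product, each at its lowest located minimum, in electronic energy at ωB97M-V/def2-TZVP//B3LYP-D3(BJ)/def2-SVP in the gas phase. The blind forecast of -25.0 kcal/mol for the reaction energy in electronic energy between the reactant and the product, each at its lowest located minimum at ωB97M-V/def2-TZVP//B3LYP-D3(BJ)/def2-SVP in the gas phase lies 4.1 kcal/mol over the calculated value.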